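Which bonds have to be made and broken to get from one side to the other in `C[C:9](=[CH2:2])[C:1](C1CCC1)=[N+:7]=[N-:8]>>C[C:9]1=[C:1](C2CCC2)[N:7]=[N:8][CH2:2]1`?

Let us take it one bond at a time: C2-N8 is the bond to be made, C2-C9 and C1-N7 each drop to a single bond, and C9-C1 rises to a double bond. As drawn, from left to right, this step is a 1,5-electrocyclisation of a vinyldiazo compound to a 3H-pyrazole.

Now look at the reactant atom by atom. C1 carries a cyclobutyl group and the diazo unit, in which the inner nitrogen N7 bears a formal positive charge and the terminal nitrogen N8 bears a formal negative charge. C1 is also bonded to C9, which carries a methyl group. The double-bond partner of C9 is C2, a methylene end with two hydrogens. That methylene carbon is the atom that N8 reaches for its new bond. The product is a neutral molecule with a five-membered ring, read round as C2, C9, C1, N7, N8. Its two formal charges are gone, C1 and C9 bear no hydrogen, and C2 keeps two.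

Each barrier stands above the reactant at its lowest located minimum; one level serves throughout, B3LYP-D3(BJ)/def2-SVP, and the energies are electronic; the geometries are those optimised in the gas phase, and a solvent model enters by single-point energies on them. From a conductor-like polarizable continuum model of acetonitrile to the SMD (solvation model based on density) continuum model of acetonitrile this step's barrier goes from 24.3 kcal/mol to 23.9 kcal/mol, and the shift is -0.4 kcal/mol. In the class as counted, 97 steps, the barrier shifts by a median of -0.6 kcal/mol, in eight of ten steps by -0.7 kcal/mol to -0.3 kcal/mol; this step is one of the counted; it lies within that span. For a further step that belongs to this class, the class's rule gives that step's barrier in the SMD model of acetonitrile as the one in the conductor-like model of acetonitrile less 0.6 kcal/mol; the margin that goes with the estimate is 0.3 kcal/mol, the farthest that the span runs from its median; the margin speaks of the shift alone and leaves open whether either model is right. With this step's own numbers the rule reads 24.3 kcal/mol less 0.6 kcal/mol, or 23.7 kcal/mol, beside 23.9 kcal/mol computed in the SMD model of acetonitrile, a distance of 0.2 kcal/mol, inside the margin; the barrier in the conductor-like model of acetonitrile, left as it is, lies 0.4 kcal/mol from the value computed in the SMD model of acetonitrile.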